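`C[Si](C)(C)[C@H:4]1[CH:7]=[C:1](C(F)(F)F)[O:2]1>>C[Si](C)(C)/[CH:4]=[CH:7]/[C:1](C(F)(F)F)=[O:2]`

`FC(F)(F)[C:1]1=[CH:7][C@@H:4](F)[O:2]1>>FC(F)(F)[C:1](/[CH:7]=[CH:4]/F)=[O:2]`

As drawn, from left to right, either reaction is a four-electron ring opening of a 2H-oxete.

Both reactions share the same ring skeleton and the same trifluoromethyl group. Each reactant holds a four-membered ring of one oxygen and three carbons, with one carbon-carbon double bond inside the ring. In the trimethylsilyl member and the fluoro member alike, C1 carries the trifluoromethyl group and is double-bonded to C7, which bears one hydrogen; O2 bridges C1 and C4, and C4 bears one hydrogen and the group that varies. That group is the one change: the trimethylsilyl member has a silicon atom with three methyl groups on C4, and the fluoro member has a fluorine atom there. It stands directly on C4, an end of the bond that breaks. In both reactions O2-C4 breaks and no new bond forms between separate atoms. O2-C1 rises to a double bond, C7-C4 rises to a double bond, and C1-C7 drops to a single bond. Each product is an open-chain trifluoromethyl ketone with O2 as its carbonyl oxygen, and C1 and the group on C4 are drawn trans across C7-C4. The trimethylsilyl member gives the ketone with silicon on that alkene end, the fluoro member the ketone with fluorine there.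

Which barrier is the lower is said only for gaps over 1.0 kcal/mol; either member's barrier starts from the reactant at its lowest located minimum; every barrier below is computed at B3LYP-D3(BJ)/def2-SVP in the gas phase; no structure is optimised anew for the other kind of energy: geometries and harmonic frequencies are those of B3LYP-D3(BJ)/def2-SVP; for the free energies every molecule counts as an ideal gas at 1 atm and 298.15 K. The trimethylsilyl member's barrier stands at 25.5 kcal/mol and the fluoro member's at 17.7 kcal/mol in electronic energy; the gap is 7.8 kcal/mol, and the lower barrier is the fluoro member's. In free energy the barrier is 22.9 kcal/mol for the trimethylsilyl member and 16.4 kcal/mol for the fluoro member, a gap of 6.5 kcal/mol with the fluoro member as the lower. Between electronic energy and free energy the two barriers move by -2.6 kcal/mol (the trimethylsilyl member) and -1.3 kcal/mol (the fluoro member); with its sign, as the fluoro member's barrier less the trimethylsilyl member's, the gap reads -7.8 kcal/mol and then -6.5 kcal/mol: a move of 1.3 kcal/mol. Over 368 counted pairs, made of 264 reactions of this class, the same change of the kind of energy moves a barrier by 1.9 kcal/mol in the median and a pair's gap by 0.4 kcal/mol, sizes without sign; eight of ten gaps move by 1.0 kcal/mol or less; among the 296 pairs with a called gap in electronic energy the order is the same in free energy for 282, the other way round for none and too close to call for 14; the count holds this pair too. Turning to a further pair of the class, the gap in free energy is estimated as the gap in electronic energy, plus or minus 1.0 kcal/mol in eight cases of ten; the barriers themselves move at least twice as far: 1.9 kcal/mol in the median against 0.4 kcal/mol; none of these numbers says how accurate the harmonic treatment is. Worked on this pair: a move of 1.3 kcal/mol, beyond the 1.0 kcal/mol that eight of ten keep; the pair's order holds: the fluoro member has the lower barrier in electronic energy and in free energy.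

How often such an estimate holds was counted on some computed cases of the class; for further cases it may hold less often.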